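A: Which bonds change in this step, and what sits at the reacting atoms?

B: Start with the drawing, `C[S@:1](=[O:8])[CH2:5][CH2:4]CCl>>C[S:1][OH:8].ClC[CH:4]=[CH2:5]`, and the groups at its reacting atoms. As drawn, from left to right, this step is a sulfoxide syn elimination. On the left stands one molecule, `C[S@:1](=[O:8])[CH2:5][CH2:4]CCl`, a sulfoxide whose S1 bears a methyl group, the oxygen O8 and the methylene carbon C5. C5 is joined to C4, and C4 carries H4 and a chloromethyl group. The right side holds two molecules. In `C[S:1][OH:8]`, S1 bears a methyl group and a single bond to O8, and O8 bears the former H4. In `[CH2:5]=[CH:4]CCl`, C4 and C5 are the two ends of an alkene, with the chloromethyl group on C4 and C5 a terminal methylene. H4 passes from C4 to O8: H4-O8 is the new bond, and H4-C4 is lost. C5-S1 breaks, and C4-C5 rises to a double bond. The sulfur-oxygen bond is drawn double on the left and single on the right.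

Both levels are run on one set of geometries, from B3LYP-D3(BJ)/def2-SVP; a reaction energy is the difference between the separate, relaxed molecules of the two sides; electronic energies in the gas phase are used throughout. The reaction energy of this step is 14.0 kcal/mol at B3LYP-D3(BJ)/def2-SVP, 20.1 kcal/mol at ωB97M-V/def2-TZVP: a shift of +6.1 kcal/mol. Among the 87 steps counted for this class, shifts run from +4.6 kcal/mol to +7.3 kcal/mol in eight cases of ten, with a median of +6.2 kcal/mol; among those counted, this step lies inside that span. For a further step in this class, add 6.2 kcal/mol to its reaction energy at B3LYP-D3(BJ)/def2-SVP to estimate the one at ωB97M-V/def2-TZVP, allowing 1.6 kcal/mol, as far as that span reaches from the median; what the margin covers is the shift's spread among the counted steps, not the error of either level. Applied to this step, the rule turns 14.0 kcal/mol into 20.2 kcal/mol (plus 6.2 kcal/mol), against 20.1 kcal/mol at ωB97M-V/def2-TZVP; 0.1 kcal/mol apart, inside the margin.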